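A: Start with what the forecaster had in front of it: the drawn structures, the bonds that change, the level, the medium and the question. No number of the calculation reached it, neither an energy nor a distance nor a bond order. The drawing is this: `C[C:1](=[O:5])/[CH:8]=[C:2](/F)[CH3:3]>>C/[C:1]([OH:5])=[CH:8]/[C:2](F)=[CH2:3]`.

B: Read it for me. What is joined to what on the left?

A: C1 is a carbonyl carbon with O5 on it, and it also bears a methyl group. C1 is joined to C8, and C8 is double-bonded to C2. C2 bears the fluorine and the methyl group of C3, and H3 is one of the hydrogens on C3.

B: And what does the right side demand?

A: The step drawn here, read from left to right, is a [1,5] sigmatropic shift of hydrogen from a methyl group, cis to the carbonyl group, to the oxygen of an enone or enal, giving a dienol.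

B: So which bonds have to change?

A: H3-C3 breaks and H3-O5 forms. In the drawing, C3-C2 and C8-C1 each rise to a double bond, while C2-C8 and C1-O5 each drop to a single bond.

B: What did the forecaster make of the height of the barrier?

A: The forecaster reasoned that a strong H3-C3 bond would have to break while H3-O5 would be only partly made. It argued that the chain would have to fold up at some cost in conjugation. It expected both costs to appear in the barrier.

B: And the position of the transition state along the path?

A: The forecaster judged the dienol to be less stable than the ketone, since it would trade a carbon-oxygen double bond for a carbon-carbon double bond. It expected an endothermic step, and it expected a transition state on the product side. It pictured H3-C3 as stretched and H3-O5 as already short at that point. The forecaster concluded that the transition state should be late.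

B: Does a saddle point connect the two ends?

A: One does, with a single imaginary frequency of 1682i cm-1.

B: Which convention do the energies follow?

A: For the energies, unless something else is named, barriers are counted from the minimum at the reactant end of the path and given in enthalpy, in the gas phase, at PBE0-D3(BJ)/def2-TZVP//B3LYP-D3(BJ)/def2-SVP.

B: How high is the climb?

A: The calculation gives a 22.6 kcal/mol barrier at PBE0-D3(BJ)/def2-TZVP//B3LYP-D3(BJ)/def2-SVP in the gas phase, in enthalpy, above the minimum at the reactant end of the path. The blind forecast of 41.0 kcal/mol for the barrier in enthalpy above the minimum at the reactant end of the path at PBE0-D3(BJ)/def2-TZVP//B3LYP-D3(BJ)/def2-SVP in the gas phase proved 18.4 kcal/mol too high.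

B: And the step as a whole?

A: Across the whole step, the computed value is a reaction energy of 11.6 kcal/mol at PBE0-D3(BJ)/def2-TZVP//B3LYP-D3(BJ)/def2-SVP in the gas phase, in enthalpy, between the minima at the two ends of the path.

B: Let us go inside the saddle point. What do the atoms carry, and how far have the bonds come?

A: Here charges are IAO charges and bond orders are Wiberg bond orders in the IAO basis, at B3LYP-D3(BJ)/def2-SVP. H3 begins with 0.18 e on H3 at the reactant end of the path, and next comes 0.27 e on H3 at the transition state. C3 begins with -0.42 e on C3 at the reactant end of the path, then has -0.50 e on C3 at the transition state. O5 has -0.43 e on O5 at the reactant end of the path, then -0.43 e on O5 at the transition state.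

B: What about the carbon chain and the oxygen end?

A: The chain shows a bond order of 1.35 for C3-C2, a bond order of 1.35 for C8-C1 and a bond order of 1.36 for C2-C8. The oxygen end has a bond order of 1.42 for C1-O5.

B: And the two bonds to H3 itself?

A: The migrating atom keeps a bond order of 0.43 for H3-O5 and a bond order of 0.42 for H3-C3. H3-O5 has made 52% of its change in bond order, and H3-C3 has made 56% of its change in bond order. The two forming and breaking bonds have made 54% of their change in bond order on average. Of the stretching of the two forming and breaking bonds in the imaginary mode, H3-O5 makes up 53%.

B: What does that make of the transition state as a whole?

A: The blind forecast that the transition state would be late does not hold: the transition state is central. H3-C3 and H3-O5 are about equally far along at the transition state. The path has a single stage.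

B: That leaves the distances. What happens on the methyl side?

A: The methyl group begins with an H3-C3 distance of 1.10 Å at the reactant end of the path. Next comes an H3-C3 distance of 1.41 Å at the transition state. The forecast of 1.40 Å for H3-C3 proved 0.01 Å too short, which counts as a hit.

B: And on the oxygen side, counting back from the hydroxyl group of the dienol?

A: The hydroxyl group has an H3-O5 distance of 0.97 Å at the product end of the path. The saddle point, for its part, has an H3-O5 distance of 1.23 Å at the transition state. The forecast of 1.25 Å for H3-O5 proved 0.02 Å too long, which counts as a hit.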